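In `O[C@@H:1]([CH2:7][CH:3]=[CH2:6])[CH:4]=[CH2:9]` the carbon C1 bears the hydroxyl group and stands between two unsaturated arms. One arm is the vinyl group made of C4 and C9. The other is an allyl group, in which the methylene carbon C7 links C1 to the alkene carbons C3 and C6. The product `O/[CH:1]=[CH:4]\[CH2:9][CH2:6][CH:3]=[CH2:7]` has the hydroxyl group on an alkene carbon. To get there, C7-C1 breaks and C6-C9 forms between the two terminal alkene carbons. C3-C7 and C1-C4 each rise to a double bond, while C6-C3 and C4-C9 each drop to a single bond. The six reacting atoms form a ring at the transition state, and the shape found for it is a boat.

From the structures alone, the forecaster reasoned that a boat-shaped path of the unsubstituted diene would already be costly. It reasoned that a neutral hydroxyl group on C1 should weaken the breaking bond slightly and should stabilise the enol character developing there. It therefore expected a barrier somewhat under that of the parent. For the reaction energy, the forecaster argued that the product would gain from a disubstituted alkene in place of a monosubstituted one. It thought that the oxygen lone pair next to the new double bond would add further stabilisation, and that the cis geometry of the enol would cost next to nothing. The step was expected to release energy.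

A word on convention comes before any energy: the level is ωB97M-V/def2-TZVP//B3LYP-D3(BJ)/def2-SVP in the gas phase and the energies are given in electronic energy, unless something else is named; a barrier is counted from the reactant at its lowest located minimum. For the height of the saddle point the calculation gives a barrier of 47.6 kcal/mol in electronic energy above the reactant at its lowest located minimum at ωB97M-V/def2-TZVP//B3LYP-D3(BJ)/def2-SVP in the gas phase. On the barrier, the blind forecast of 38.0 kcal/mol for the barrier in electronic energy above the reactant at its lowest located minimum at ωB97M-V/def2-TZVP//B3LYP-D3(BJ)/def2-SVP in the gas phase came out 9.6 kcal/mol too low. On the balance between the two sides, the blind forecast of -6.0 kcal/mol for the reaction energy in electronic energy between the separate, relaxed molecules of the two sides at ωB97M-V/def2-TZVP//B3LYP-D3(BJ)/def2-SVP in the gas phase came out 3.2 kcal/mol too low.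

The starting point of the count can also be the end of the path itself, and from there the calculation gives a barrier of 47.6 kcal/mol in electronic energy above the minimum at the reactant end of the path at ωB97M-V/def2-TZVP//B3LYP-D3(BJ)/def2-SVP in the gas phase.

The level of theory is the next thing to vary: on this one geometry the barrier in electronic energy above the reactant at its lowest located minimum in the gas phase comes to 39.2 kcal/mol at B3LYP-D3(BJ)/def2-SVP, 46.1 kcal/mol at M06-2X/def2-SVP, 45.5 kcal/mol at M06-2X/def2-TZVP, 42.3 kcal/mol at PBE0-D3(BJ)/def2-SVP and 47.6 kcal/mol at ωB97M-V/def2-TZVP. Against the level of the geometry, going from B3LYP-D3(BJ)/def2-SVP to PBE0-D3(BJ)/def2-SVP//B3LYP-D3(BJ)/def2-SVP, in electronic energy in the gas phase, raises the barrier by 3.1 kcal/mol. Likewise, going from B3LYP-D3(BJ)/def2-SVP to M06-2X/def2-SVP//B3LYP-D3(BJ)/def2-SVP, in electronic energy in the gas phase, raises the barrier by 6.8 kcal/mol, and going from B3LYP-D3(BJ)/def2-SVP to M06-2X/def2-TZVP//B3LYP-D3(BJ)/def2-SVP, in electronic energy in the gas phase, raises the barrier by 6.3 kcal/mol.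

The medium comes at the end. In the calculation, going from the gas phase to a conductor-like polarizable continuum model of toluene at B3LYP-D3(BJ)/def2-SVP, in electronic energy, moves the barrier by 0.3 kcal/mol, which counts as about the same. For the polar medium, going from the gas phase to a conductor-like polarizable continuum model of acetonitrile at B3LYP-D3(BJ)/def2-SVP, in electronic energy, moves the barrier by 0.6 kcal/mol, which counts as about the same.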